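`C=CC[N+:7](=[CH2:3])[O-:6].CS[C:4]#[CH:8]>>C=CC[N:7]1[CH2:3][CH:8]=[C:4](SC)[O:6]1`

`C=CC[N+:7](=[CH2:3])[O-:6].C[C:4]#[CH:8]>>C=CC[N:7]1[CH2:3][CH:8]=[C:4](C)[O:6]1`

The two reactions drawn here belong to one class: read from left to right, each is a 1,3-dipolar cycloaddition of a nitrone to an alkyne.

The single change between the two structures stands on C4 of the alkyne: the methylthio member has a methylthio group there, bonded through sulfur, and the methyl member has a methyl group. C4 is triply bonded to C8, and C8 carries a hydrogen. The partner is the same nitrone in both reactions: N7 bears an allyl group, a double bond to the methylene carbon C3, and the oxygen O6, with a formal positive charge on N7 and a formal negative charge on O6. In both members two new bonds form, C3-C8 and O6-C4, and none of the bonds as drawn breaks outright. The double bond C3-N7 drops to a single bond, and the triple bond C8-C4 drops to a double bond. The varied group sits directly on a reacting atom, C4, which takes on the new bond to O6. The allyl group stays as drawn, its carbon-carbon double bond untouched. Each product is a five-membered ring of N7, C3, C8, C4 and O6, with the double bond C8-C4 in the ring, the allyl group on N7, and on C4 the methylthio group in the methylthio member's product and the methyl group in the methyl member's product.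

Two barriers that lie 1.0 kcal/mol or less apart count as too close to call; no structure is optimised anew in the solvent model: the geometries are the gas-phase ones; the zero of both barriers is the separated molecules; the barriers are given in electronic energy, all of them at B3LYP-D3(BJ)/def2-SVP. The methylthio member comes to a barrier of 5.1 kcal/mol in the gas phase, the methyl member to one of 7.7 kcal/mol; the gap is 2.6 kcal/mol, and the lower barrier is the methylthio member's. For the methylthio member the barrier in a conductor-like polarizable continuum model of acetonitrile is 8.7 kcal/mol, for the methyl member it is 11.7 kcal/mol; the gap is 3.0 kcal/mol, and the lower barrier is the methylthio member's. With the change of medium the methylthio member's barrier moves by +3.6 kcal/mol and the methyl member's by +4.0 kcal/mol; taken as the methyl member's barrier less the methylthio member's, the gap is +2.6 kcal/mol in the gas phase and +3.0 kcal/mol in the conductor-like model of acetonitrile, a move of 0.4 kcal/mol. Among 266 counted pairs that 274 reactions of the class form, the sizes of the moves have these medians: 4.0 kcal/mol for a barrier, 0.4 kcal/mol for a gap; for eight of ten gaps the move is 0.8 kcal/mol or less; among the 183 pairs with a called gap in the gas phase the order is the same in the conductor-like model of acetonitrile for 162, the other way round for 1 and too close to call for 20; the count takes in this pair too. Where a further pair of the class comes in, take the gap in the gas phase as the estimate of the gap in the conductor-like model of acetonitrile, usually to within 0.8 kcal/mol; a barrier by itself moves by 4.0 kcal/mol in the median, at least twice as far as a gap (0.4 kcal/mol); these numbers leave aside how near the continuum model comes to the truth. The gap of this pair moves by 0.4 kcal/mol, which lies within the 0.8 kcal/mol that covers eight cases of ten; the methylthio member has the lower barrier in the gas phase and in the conductor-like model of acetonitrile alike: the order holds.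

How often such an estimate holds was counted on some computed cases of the class; for further cases it may hold less often.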